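I start from the drawing: `N#Cc1ccc([N:5]=[N+:7]=[N-:1])cc1.C[CH:4]=[CH2:9]>>C[C@H:4]1[N:5](c2ccc(C#N)cc2)[N:7]=[N:1][CH2:9]1`. N5 carries a benzene ring, and that ring bears a cyano group opposite N5. N7 stands in the middle of the azide chain and N1 at its end. On the alkene, C4 carries a methyl group and C9 is the methylene end. Two bonds form: N5-C4 and N1-C9. C4-C9 drops to a single bond, and N5-N7 drops to a single bond. In the product, C4, N5, N7, N1 and C9 make a five-membered ring. As drawn, from left to right, this step is a 1,3-dipolar cycloaddition of an azide to an alkene.

Now the geometry. I take the structures from B3LYP-D3(BJ)/def2-SVP, in gas phase: the saddle point and the minima on both sides were optimised there. Every other level I use is a single point on those geometries. At the saddle point the reacting atoms form a ring of five atoms. How high is the barrier at the geometry's own level? What do the other levels give on these structures? How far does each stand from the geometry's own number?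

What follows is electronic energy at B3LYP-D3(BJ)/def2-SVP in the gas phase, with each barrier counted from the separated molecules, wherever nothing else is named. I begin there, and the calculation gives a barrier that comes to 11.9 kcal/mol in electronic energy above the separated molecules at B3LYP-D3(BJ)/def2-SVP in the gas phase. Next on my list stands a barrier that comes to 18.6 kcal/mol in electronic energy above the separated molecules at B3LYP/def2-SVP//B3LYP-D3(BJ)/def2-SVP in the gas phase. Keeping the dispersion term and taking the other basis set, I get a barrier that comes to 9.8 kcal/mol in electronic energy above the separated molecules at B3LYP-D3(BJ)/6-31G(d)//B3LYP-D3(BJ)/def2-SVP in the gas phase. Three further levels remain. The first of them brings a barrier that comes to 17.4 kcal/mol in electronic energy above the separated molecules at M06-2X/6-311+G(d,p)//B3LYP-D3(BJ)/def2-SVP in the gas phase. I write down a barrier that comes to 18.4 kcal/mol in electronic energy above the separated molecules at ωB97M-V/def2-TZVP//B3LYP-D3(BJ)/def2-SVP in the gas phase. I close the list with a barrier that comes to 19.7 kcal/mol in electronic energy above the separated molecules at ωB97X-D/def2-TZVP//B3LYP-D3(BJ)/def2-SVP in the gas phase.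

Now the reaction energies, in the same order. I start with a -29.7 kcal/mol reaction energy in electronic energy between the separate, relaxed molecules of the two sides at B3LYP-D3(BJ)/def2-SVP in the gas phase. Beside it I set a -22.9 kcal/mol reaction energy in electronic energy between the separate, relaxed molecules of the two sides at B3LYP/def2-SVP//B3LYP-D3(BJ)/def2-SVP in the gas phase. Then come a -32.0 kcal/mol reaction energy in electronic energy between the separate, relaxed molecules of the two sides at B3LYP-D3(BJ)/6-31G(d)//B3LYP-D3(BJ)/def2-SVP in the gas phase and a -33.3 kcal/mol reaction energy in electronic energy between the separate, relaxed molecules of the two sides at M06-2X/6-311+G(d,p)//B3LYP-D3(BJ)/def2-SVP in the gas phase. I finish this list with a -32.2 kcal/mol reaction energy in electronic energy between the separate, relaxed molecules of the two sides at ωB97M-V/def2-TZVP//B3LYP-D3(BJ)/def2-SVP in the gas phase and a -30.4 kcal/mol reaction energy in electronic energy between the separate, relaxed molecules of the two sides at ωB97X-D/def2-TZVP//B3LYP-D3(BJ)/def2-SVP in the gas phase.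

Back to the barrier, and to the shifts against the geometry's own level. What does the dispersion term do? At B3LYP-D3(BJ)/def2-SVP, in electronic energy, the D3(BJ) dispersion term lowers the barrier, counted from the separated molecules, by 6.7 kcal/mol. What does the change of basis set do? From B3LYP-D3(BJ)/def2-SVP to B3LYP-D3(BJ)/6-31G(d)//B3LYP-D3(BJ)/def2-SVP the barrier, counted from the separated molecules, falls by 2.1 kcal/mol; both barriers are in electronic energy in the gas phase. Next, from B3LYP-D3(BJ)/def2-SVP to M06-2X/6-311+G(d,p)//B3LYP-D3(BJ)/def2-SVP the barrier, counted from the separated molecules, rises by 5.5 kcal/mol; both barriers are in electronic energy in the gas phase. Then, from B3LYP-D3(BJ)/def2-SVP to ωB97M-V/def2-TZVP//B3LYP-D3(BJ)/def2-SVP the barrier, counted from the separated molecules, rises by 6.5 kcal/mol; both barriers are in electronic energy in the gas phase. Finally, from B3LYP-D3(BJ)/def2-SVP to ωB97X-D/def2-TZVP//B3LYP-D3(BJ)/def2-SVP the barrier, counted from the separated molecules, rises by 7.8 kcal/mol; both barriers are in electronic energy in the gas phase.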